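Take the groups around the reacting atoms, as you read them in the drawing: `[CH:8]#[CH:9].Brc1ccc(O[BH:6]Oc2ccc(Br)cc2)cc1>>Brc1ccc(O[B:6](Oc2ccc(Br)cc2)[CH:8]=[CH2:9])cc1`. As drawn, from left to right, this step is a hydroboration of an alkyne by a free monomeric borane, boron and hydrogen adding to one side over four centres. What is the small molecule? It is ethyne: two carbons, C8 and C9, joined by a triple bond, each carrying one hydrogen and nothing else. The two carbons are equivalent as drawn. And the other molecule? Its centre is the boron B6, which has three neighbours: the hydrogen H6 and two oxygens. Each oxygen leads to a benzene ring, and each ring bears a bromine on the carbon opposite that oxygen. The two arms on boron are equivalent as well. Which bonds have to change? You can count them from the labels. Two bonds form: C8-B6 joins boron to one carbon of ethyne, and C9-H6 joins the hydrogen from boron to the other carbon. One bond breaks, B6-H6. The triple bond C8-C9 drops to a double bond. What is new in the product? B6 now bears C8 where it bore H6, C8 bears B6 and its own hydrogen, and C9 bears two hydrogens, the former H6 and its own. In this class two molecules meet at the saddle point; level, geometries and harmonic frequencies: B3LYP-D3(BJ)/def2-SVP, gas phase; both barriers count from the separated molecules. At absolute zero the vibrations still hold energy, the zero-point energy; its change up to the saddle point corrects the electronic barrier. +0.8 kcal/mol: that is the correction of this step, whose barrier is 21.8 kcal/mol in electronic energy and 22.6 kcal/mol with zero-point energy. 76 steps counted for the class: a median correction of +1.8 kcal/mol, four in five between +0.1 kcal/mol and +2.2 kcal/mol; this step's correction lies inside that range. The rule to carry over: electronic barrier plus 1.8 kcal/mol gives the barrier with zero-point energy, within 1.7 kcal/mol for at least four in five counted steps. Applied here the rule yields 23.6 kcal/mol, the calculation 22.6 kcal/mol; that leaves 1.0 kcal/mol, which is inside the margin.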